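`[N-:9]=[N+:7]=[O:5].C[Si](C)(C)CC[C:4]#[CH:3]`

What is the barrier of the step below, counted from each starting point and at each level that the calculation offers?

On the alkyne, C3 carries one hydrogen, and C4 carries a chain of two methylene groups that ends in a trimethylsilyl group. In nitrous oxide, O5 and N9 are the two end atoms, with N7 between them, and neither end bears a substituent. Drawn in full, the step is `[N-:9]=[N+:7]=[O:5].C[Si](C)(C)CC[C:4]#[CH:3]>>C[Si](C)(C)CC[c:4]1[o:5][n:7][n:9][cH:3]1`. As drawn, from left to right, this step is a 1,3-dipolar cycloaddition of nitrous oxide to an alkyne. The new bonds are O5-C4 and N9-C3, and they close a five-membered ring.

The forecaster reasoned that nitrous oxide is a reluctant dipole and that it must pay to bend out of its linear form. It reasoned that the alkyne must also bend its substituents back. The forecaster judged that neither partner carries an activating group and that the remote trimethylsilyl group is too far off to polarize the triple bond much. The forecaster concluded that these costs would all go into the barrier. The forecaster argued that trading two pi bonds for two sigma bonds in a five-membered ring should release energy. It reasoned that the weak oxygen-nitrogen bond of the ring and the stabilization given up by the dipole would take part of that back. The forecaster expected the step to run downhill with these costs taken off the gain.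

How high is the climb? Here the level is ωB97M-V/def2-TZVP//B3LYP-D3(BJ)/def2-SVP in the gas phase, energies are told in electronic energy and a barrier is measured from the separated molecules, save where something else is named. The calculation gives a 27.5 kcal/mol barrier at ωB97M-V/def2-TZVP//B3LYP-D3(BJ)/def2-SVP in the gas phase, in electronic energy, above the separated molecules. The blind forecast of 32.0 kcal/mol for the barrier in electronic energy above the separated molecules at ωB97M-V/def2-TZVP//B3LYP-D3(BJ)/def2-SVP in the gas phase came out 4.5 kcal/mol too high.

The other starting point is the complex that the two molecules form, and there the calculation shows a 30.4 kcal/mol barrier at ωB97M-V/def2-TZVP//B3LYP-D3(BJ)/def2-SVP in the gas phase, in electronic energy, above the complex of the two partners. How far apart do the two zeros lie? Counted from the complex of the two partners the barrier in electronic energy at B3LYP-D3(BJ)/def2-SVP in the gas phase is 3.9 kcal/mol higher than counted from the separated molecules. The depth of the complex is no sharp number here: in a double-zeta basis close partners borrow each other's basis functions, and that lowers both the complex and the transition state by a few kcal/mol against the separated molecules.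

Now the level of theory, with the structures left as they are. Level after level on the same structures (the saddle point and the minima on both sides, from B3LYP-D3(BJ)/def2-SVP), the barrier in electronic energy above the separated molecules in the gas phase reads 22.0 kcal/mol at B3LYP-D3(BJ)/def2-SVP, 25.5 kcal/mol at M06-2X/6-31G(d), 24.7 kcal/mol at PBE0-D3(BJ)/def2-TZVP and 27.5 kcal/mol at ωB97M-V/def2-TZVP. Two of these readings also come as shifts. Set against B3LYP-D3(BJ)/def2-SVP, M06-2X/6-31G(d)//B3LYP-D3(BJ)/def2-SVP raises the barrier, counted from the separated molecules, by 3.5 kcal/mol; both barriers are in electronic energy in the gas phase. Likewise, set against B3LYP-D3(BJ)/def2-SVP, PBE0-D3(BJ)/def2-TZVP//B3LYP-D3(BJ)/def2-SVP raises the barrier, counted from the separated molecules, by 2.7 kcal/mol; both barriers are in electronic energy in the gas phase.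

Last comes the medium, with two continuum models for each of two solvents. The barrier, counted from the separated molecules, rises by 1.7 kcal/mol on the way from the gas phase into a conductor-like polarizable continuum model of acetonitrile, at B3LYP-D3(BJ)/def2-SVP, in electronic energy. With the other model of that solvent, the barrier, counted from the separated molecules, moves by 0.7 kcal/mol on the way from the gas phase into the SMD (solvation model based on density) continuum model of acetonitrile, at B3LYP-D3(BJ)/def2-SVP, in electronic energy: the two values count as about the same. Turning to the second solvent, the barrier, counted from the separated molecules, moves by 1.0 kcal/mol on the way from the gas phase into a conductor-like polarizable continuum model of toluene, at B3LYP-D3(BJ)/def2-SVP, in electronic energy: the two values count as about the same. With its other model, the barrier, counted from the separated molecules, moves by 0.1 kcal/mol on the way from the gas phase into the SMD (solvation model based on density) continuum model of toluene, at B3LYP-D3(BJ)/def2-SVP, in electronic energy: the two values count as about the same.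

Where does the step lead? The path shows a reaction energy of -44.6 kcal/mol at ωB97M-V/def2-TZVP//B3LYP-D3(BJ)/def2-SVP in the gas phase, in electronic energy, between the minima at the two ends of the path. The geometry's own level yields a reaction energy of -42.9 kcal/mol at B3LYP-D3(BJ)/def2-SVP in the gas phase, in electronic energy, between the minima at the two ends of the path. The calculation finds a reaction energy of -48.0 kcal/mol at ωB97M-V/def2-TZVP//B3LYP-D3(BJ)/def2-SVP in the gas phase, in electronic energy, between the separate, relaxed molecules of the two sides. The blind forecast of -28.0 kcal/mol for the reaction energy in electronic energy between the separate, relaxed molecules of the two sides at ωB97M-V/def2-TZVP//B3LYP-D3(BJ)/def2-SVP in the gas phase came out 20.0 kcal/mol too high.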